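`C/[N:7]=[N+:6](\C)[N-:9]C(=O)C(F)(F)F.CO/[CH:2]=[CH:3]/C>>CO[C@H:2]1[N:9](C(=O)C(F)(F)F)[N:6](C)[N:7](C)[C@@H:3]1C`

`C/[N:7]=[N+:6](\C)[N-:9]C(=O)C(F)(F)F.C/[CH:3]=[CH:2]/CC#N>>C[N:7]1[N:6](C)[N:9](C(=O)C(F)(F)F)[C@H:2](CC#N)[C@H:3]1C`

One class holds both reactions shown: taken from left to right as drawn, either one is a 1,3-dipolar cycloaddition of an azimine to an alkene.

The single change between the two structures is the group on C2 of the alkene: a methoxy group in the methoxy member, a cyanomethyl group in the cyanomethyl member. On the left-hand side of each reaction stand two molecules. One is the azimine, identical in both members: a chain of three nitrogens, N7, N6 and N9, with a methyl group on N7, a methyl group on N6 and a trifluoroacetyl group on N9; N6 carries the formal positive charge and N9 the formal negative charge. The other is the alkene, with C2 and C3 as its double-bonded carbons and a methyl group on C3. On the right-hand side of each reaction stands one molecule, a five-membered ring of N7, N6, N9, C2 and C3, which carries no formal charges. It has two bonds that the left-hand side lacks: N7-C3 forms and N9-C2 forms. What is gone is the double bond in two places: N7-N6 drops to a single bond, and C3-C2 drops to a single bond. The varied group is bonded to C2 on both sides of each reaction, directly on an atom whose bonds change: in the methoxy member through its oxygen, in the cyanomethyl member through its methylene carbon, which bears the cyano group.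

The structures of reactants and products were optimised once, at B3LYP-D3(BJ)/def2-SVP, and their harmonic frequencies come from that level too; lower means further towards the negative; at 1.0 kcal/mol or less apart, two reaction energies are too close to call; the reaction energies compared come from the single level B3LYP-D3(BJ)/def2-SVP, for the gas phase; one definition serves both members: right-hand side less left-hand side, taken between the separate, relaxed molecules of the two sides; in the free energies the temperature is 298.15 K and each molecule is an ideal gas at 1 atm; a product that is one molecule has less free motion than the two reactants had, and only the free energy counts that loss of entropy.

In electronic energy, -45.0 kcal/mol is computed as the reaction energy of the methoxy member, -49.3 kcal/mol as that of the cyanomethyl member: the cyanomethyl member is lower in reaction energy by 4.3 kcal/mol.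

For the reaction energy in free energy the calculation returns -26.2 kcal/mol for the methoxy member and -28.7 kcal/mol for the cyanomethyl member; the cyanomethyl member's reaction energy is the lower of the two, by 2.5 kcal/mol.

The difference, the cyanomethyl member's reaction energy less the methoxy member's, is itself a reaction energy: that of a formal exchange, the cyanomethyl member's reaction run forwards and the methoxy member's run backwards.

From electronic energy to free energy, +18.8 kcal/mol is the shift of the methoxy member's reaction energy and +20.6 kcal/mol that of the cyanomethyl member's; with its sign, the difference is -4.3 kcal/mol before and -2.5 kcal/mol after the change, 1.8 kcal/mol apart.

Within the class (289 counted pairs from 214 reactions), this change of the kind of energy shifts a reaction energy by 19.2 kcal/mol and the difference within a pair by 0.6 kcal/mol, median sizes; in eight pairs out of ten the difference changes by at most 1.0 kcal/mol; 224 pairs can be ranked in electronic energy, and in free energy the ranking is unchanged in 208, reversed in none and lost, as too close, in 16; this pair is part of that count.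

On a further pair from this class, carry the difference in electronic energy over unchanged; eight times out of ten the difference in free energy lies within 1.0 kcal/mol of that; the lower member stays the lower in 208 of 224 pairs that can be ranked; one reaction energy alone shifts by 19.2 kcal/mol in the median, at least double the 0.6 kcal/mol of a difference; agreement between the two settings is counted; the accuracy of the harmonic treatment is a separate matter.

The rule, applied to this pair, misses by 1.8 kcal/mol, outside the 1.0 kcal/mol allowed; and the cyanomethyl member keeps the lower reaction energy from electronic energy to free energy.

How often such an estimate holds was counted on some computed cases of the class; for further cases it may hold less often.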